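Trust nothing that the drawing does not show, and begin with the drawing. The reaction is `Cl[C:3]#[N+:9][O-:1].CN(C)[C:5]#[C:2]C>>CN(C)[c:5]1[c:3](Cl)[n:9][o:1][c:2]1C`. On the left stands `Cl[C:3]#[N+:9][O-:1]`. A chlorine atom sits on C3; C3 is triply bonded to N9, N9 bears the formal positive charge, and O1, joined to N9, bears the formal negative charge. Next to it stands `CN(C)[C:5]#[C:2]C`. A dimethylamino group sits on C5, a methyl group sits on C2, and C5 and C2 are joined by a triple bond.

The right side, `CN(C)[c:5]1[c:3](Cl)[n:9][o:1][c:2]1C`, demands two new bonds: C3-C5 forms and O1-C2 forms. The new C3-C5 bond joins the carbon bearing the chlorine to the carbon bearing the dimethylamino group; the new O1-C2 bond joins the oxygen to the carbon bearing the methyl group. Each group stays on its atom. C3 stays bonded to N9, N9 to O1, and C5 to C2. The drawn product holds a ring of five atoms.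

As drawn, from left to right, this step is a 1,3-dipolar cycloaddition of a nitrile oxide to an alkyne.

From here on the word is the calculation's, and a sceptic reads its terms at once: unless something else is named, barriers are counted from the complex of the two partners and given in electronic energy, in the gas phase, at B3LYP-D3(BJ)/def2-SVP. Bond orders are Wiberg bond orders in the IAO basis.

Two pairs of atoms need watching along the path, C3 with C5 and O1 with C2. Where does the transition state lie? The transition state comes at 21% of the stretch of the path in which the bonds change. Which distances stand at that point between C3 and C5, and between O1 and C2, and at what energy? The point at 21% of the stretch of the path in which the bonds change has an electronic energy at B3LYP-D3(BJ)/def2-SVP in the gas phase of 15.5 kcal/mol above the complex of the two partners, with 2.45 Å for C3-C5 (bond order 0.20), 2.26 Å for O1-C2 (0.21).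

How high, then, is the barrier? The climb comes out as a barrier that comes to 15.5 kcal/mol in electronic energy above the complex of the two partners at B3LYP-D3(BJ)/def2-SVP in the gas phase. A second calculation puts beside it a barrier that comes to 18.8 kcal/mol in electronic energy above the complex of the two partners at ωB97M-V/def2-TZVP//B3LYP-D3(BJ)/def2-SVP in the gas phase.

Does the measure by bond orders call this transition state early or late? Early or late is judged here by the bond orders: on average the two forming bonds have come 18% of their way at the transition state (early under 40%, late over 60%), which makes it early; the place on the way, in per cent of the stretch, is a second measure. Along the path the bonds change in one stage.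

Stay with C3-C5 and O1-C2. What lengths and bond orders do these two bonds reach at the next point worth a check? The point at 97% of the stretch of the path in which the bonds change has an electronic energy at B3LYP-D3(BJ)/def2-SVP in the gas phase of 64.4 kcal/mol below the complex of the two partners, with 1.58 Å for C3-C5 (bond order 1.08), 1.39 Å for O1-C2 (1.08). The point at 97% of that stretch is not the path's end: its energy stands 20.1 kcal/mol above the minimum at the product end of the path. The calculation gives a reaction energy that comes to -84.5 kcal/mol in electronic energy between the minima at the two ends of the path at B3LYP-D3(BJ)/def2-SVP in the gas phase.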